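How far along its path does the saddle point of this step lie, and where does that stand among steps of its kind?

Let us begin at the reactant end of the path, before any bond has started to change, with the reaction as drawn: `COC(=O)Cc1ccc(-[c:6]2[n:1][n:3][n:8](C)[n:7]2)o1>>COC(=O)Cc1ccc([C:6]#[N+:7][N-:8]C)o1.[N:1]#[N:3]`. As drawn, from left to right, this step is a loss of dinitrogen from a 2,5-disubstituted tetrazole to a nitrile imine.

Look at the molecule on the left. It holds two rings of five atoms each, the tetrazole and a furan, joined to each other by a single bond. Walk round the tetrazole from its one carbon: C6 is bonded to N1, N1 to N3, N3 to N8, N8 to N7, and N7 back to C6. Now see what each of these atoms carries. C6 bears the furan ring, attached through a furan carbon next to the ring oxygen. N8 bears a methyl group. N1, N3 and N7 bear no group at all. The furan has a second substituent, on its other carbon next to the oxygen: a methylene group carrying the methyl ester group. That ester group stands on no reacting atom; the furan ring and the methylene group lie between it and C6.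

Now the right-hand side. Two molecules stand there. One is dinitrogen, made of N1 and N3. The other keeps everything else: the furan, the ester group, the methyl group and the chain of C6, N7 and N8.

What has to change to get from left to right? Two bonds break: C6-N1 and N8-N3. These are the two ring bonds that tie the pair N1 and N3 to the rest of the tetrazole, one on each side of that pair. Every bond on the right joins atoms that are already bonded on the left. N1-N3 rises to a triple bond in the dinitrogen. C6-N7 rises to a triple bond in the other product, where N7 is drawn with a formal positive charge and N8 with a formal negative charge. C6 keeps its furan ring, and N8 keeps its methyl group. The bonds to watch along the path are C6-N1 and N8-N3.

Counted from the minimum at the reactant end of the path, the energies are electronic, at B3LYP-D3(BJ)/def2-SVP in the gas phase; how far a bond has come is measured by the share made of its change in Wiberg bond order from end to end of the path. The step has a barrier of 43.6 kcal/mol and a reaction energy of +21.5 kcal/mol. The saddle point in numbers: C6-N1 1.81 Å (bond order 0.53) and N8-N3 2.09 Å (bond order 0.37). There the two breaking bonds have come 66% of their way on the mean; in its class, 328 steps computed alike, the median is 68% and eight of ten lie between 67% and 71%: this step lies at the lower edge of that span, within a point of its end. Cut in two at their median reaction energy, +20.2 kcal/mol, these steps stand so: the less uphill half has its saddle points at a median of 68%, the other half at 68%: within a point of each other: in this class the two halves do not part; this step is of the more uphill half. Its class beside two others computed alike, in the order of their median reaction energies; each gives that median and the median of how far the bonds have come at the saddle points: 342 steps of the kind an intramolecular Diels-Alder reaction: -36.4 kcal/mol, 35%; 407 steps of the kind a 1,3-dipolar cycloaddition of a nitrone to an alkene: -20.2 kcal/mol, 39%; this step's own class, 328 steps: +20.2 kcal/mol, 68%. In this step's class the bonds have come within 3 points of the class's median in eight of ten or more of the steps: so much to allow for on a next step of the class.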